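`CC[C:6]([C:9](C)=[CH2:1])=[N+:2]=[N-:3]`

The question is how high the barrier of this step is, and which number is meant when that barrier is quoted. The diazo carbon C6 carries an ethyl group. Next to it stands C9, which carries a methyl group and is joined by a double bond to the methylene end C1. On the other side of C6 lies the chain N2 and N3, with a formal positive charge on N2 and a formal negative charge on the terminal atom N3. The reaction as drawn is `CC[C:6]([C:9](C)=[CH2:1])=[N+:2]=[N-:3]>>CC[C:6]1=[C:9](C)[CH2:1][N:3]=[N:2]1`. C1-N3 forms, C1-C9 drops to a single bond, C9-C6 rises to a double bond and C6-N2 drops to a single bond. The product holds a five-membered ring. The step drawn here, read from left to right, is a 1,5-electrocyclisation of a vinyldiazo compound to a 3H-pyrazole.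

How high is the climb to the saddle point, what does each kind of energy make of it, and from which minimum does the count start? The level is ωB97M-V/def2-TZVP//B3LYP-D3(BJ)/def2-SVP in the gas phase, the energies are given in electronic energy and a barrier is counted from the reactant at its lowest located minimum, unless something else is named. For the bare electronic energy the step has a barrier that comes to 25.7 kcal/mol in electronic energy above the reactant at its lowest located minimum at ωB97M-V/def2-TZVP//B3LYP-D3(BJ)/def2-SVP in the gas phase. Zero-point energy is the next term, and with it the step has a barrier that comes to 24.6 kcal/mol in electronic energy with zero-point energy above the reactant at its lowest located minimum at ωB97M-V/def2-TZVP//B3LYP-D3(BJ)/def2-SVP in the gas phase. The enthalpy of activation is the difference in enthalpy between the transition state and the reactant, where each enthalpy holds the electronic energy, the zero-point energy, the thermal energy and the pressure-volume term. For this kind of energy the calculation finds a barrier that comes to 24.1 kcal/mol in enthalpy above the reactant at its lowest located minimum at ωB97M-V/def2-TZVP//B3LYP-D3(BJ)/def2-SVP in the gas phase. The free energy is the next kind, and here the step has a barrier that comes to 25.0 kcal/mol in free energy (harmonic, 1 atm) above the reactant at its lowest located minimum at ωB97M-V/def2-TZVP//B3LYP-D3(BJ)/def2-SVP in the gas phase. The treatment of low modes is the next choice, and with it the step shows a barrier that comes to 25.0 kcal/mol in free energy (low modes after Grimme, 1 atm) above the reactant at its lowest located minimum at ωB97M-V/def2-TZVP//B3LYP-D3(BJ)/def2-SVP in the gas phase. The standard state remains. The harmonic treatment brings a barrier that comes to 25.0 kcal/mol in free energy (harmonic, 1 M) above the reactant at its lowest located minimum at ωB97M-V/def2-TZVP//B3LYP-D3(BJ)/def2-SVP in the gas phase. The treatment of low modes brings a barrier that comes to 25.0 kcal/mol in free energy (low modes after Grimme, 1 M) above the reactant at its lowest located minimum at ωB97M-V/def2-TZVP//B3LYP-D3(BJ)/def2-SVP in the gas phase.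

What about the zero of the count? The minimum at the reactant end of the path is a starting point of its own. Counted from there, the step has a barrier that comes to 23.8 kcal/mol in electronic energy above the minimum at the reactant end of the path at ωB97M-V/def2-TZVP//B3LYP-D3(BJ)/def2-SVP in the gas phase.

Where does the step lead? The step shows a reaction energy that comes to -18.2 kcal/mol in electronic energy between the minima at the two ends of the path at ωB97M-V/def2-TZVP//B3LYP-D3(BJ)/def2-SVP in the gas phase. The path shows a reaction energy that comes to -11.6 kcal/mol in electronic energy between the minima at the two ends of the path at B3LYP-D3(BJ)/def2-SVP in the gas phase.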